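`CS[C:3](=[S:6])[O:9][CH2:1]/[CH:2]=[CH:5]/C#N`

S6-C5 has to form and O9-C1 has to break. Those are the two bonds that the drawing makes and cuts, and everything else in the step is a shift of double bonds among the atoms that lie between them. The reaction as drawn is `CS[C:3](=[S:6])[O:9][CH2:1]/[CH:2]=[CH:5]/C#N>>CS[C:3]([S:6][C@@H:5](C#N)[CH:2]=[CH2:1])=[O:9]`. As drawn, from left to right, this step is a [3,3] rearrangement of an O-allylic thiono compound to the S-allylic thiolo compound, drawn as one step.

Start on the left. In the reactant, C3 carries the methylthio group, a double bond to S6 and a single bond to O9. O9 is joined to C1, a methylene carbon, and C1 is joined to C2. C2 and C5 share a double bond, and C5 bears the cyano group. On the right, S6 is bonded to C5, which still bears the cyano group and is joined to C2, while C1 and C2 share a terminal double bond. C3 carries O9 as a carbonyl oxygen and stays bonded to S6 and to the methylthio group.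

Read off the two drawings, C3-O9 rises to a double bond and S6-C3 drops to a single bond. C1-C2 rises to a double bond and C2-C5 drops to a single bond. S6, C3, O9, C1, C2 and C5 are the reacting atoms, and in the calculation they form a ring of six atoms at the transition state, in a boat.

What remains open lies beyond the drawings: the place of the transition state on the path, its height, and how far the bond changes have come there. For the energies, here the level is B3LYP-D3(BJ)/def2-SVP in the gas phase, energies are told in electronic energy and a barrier is measured from the minimum at the reactant end of the path, save where something else is named. For the bonds, by bond order is meant the Wiberg bond order in the IAO basis.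

Where on the path does the transition state lie? 38% of the stretch of the path in which the bonds change lies before the transition state. At that point the two bonds to look at are S6-C5 and O9-C1. 38% of the way along the stretch of the path in which the bonds change, the electronic energy at B3LYP-D3(BJ)/def2-SVP in the gas phase lies 28.5 kcal/mol above the minimum at the reactant end of the path; S6-C5 measures 2.57 Å (bond order 0.31), O9-C1 measures 1.96 Å (0.37).

How high is the climb to that transition state? The calculation gives a barrier of 28.5 kcal/mol above the minimum at the reactant end of the path, in electronic energy at B3LYP-D3(BJ)/def2-SVP in the gas phase. Beside it stands a barrier of 35.2 kcal/mol above the minimum at the reactant end of the path, in electronic energy at ωB97M-V/def2-TZVP//B3LYP-D3(BJ)/def2-SVP in the gas phase.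

How far have the bond changes come at the transition state? Judged by how far the bond changes have come at the transition state, 46% on average (under 40% early, over 60% late), the transition state is central; the per cent of the stretch says where it lies on the way, which is another measure. The path runs in one stage.

Where do S6-C5 and O9-C1 stand at the close of the stretch? 99% of the way along the stretch of the path in which the bonds change, the electronic energy at B3LYP-D3(BJ)/def2-SVP in the gas phase lies 12.0 kcal/mol above the minimum at the reactant end of the path; S6-C5 measures 2.00 Å (bond order 0.85), O9-C1 measures 2.53 Å (0.02). From the point at 99% of that stretch the energy has 16.2 kcal/mol yet to fall to the minimum at the product end of the path. The calculation finds a reaction energy that comes to -4.2 kcal/mol between the minima at the two ends of the path, in electronic energy at B3LYP-D3(BJ)/def2-SVP in the gas phase.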